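`C[N+:8](C)([O-:6])[CH2:3]/[CH:4]=[CH:1]/c1ccc(C#N)cc1`

C1-O6 has to be made and C3-N8 has to be broken in the reaction in front of you, `C[N+:8](C)([O-:6])[CH2:3]/[CH:4]=[CH:1]/c1ccc(C#N)cc1>>C[N:8](C)[O:6][C@@H:1](c1ccc(C#N)cc1)[CH:4]=[CH2:3]`. The step drawn here, read from left to right, is a [2,3]-Meisenheimer rearrangement of an allylic amine oxide. What do you have on the left? An amine oxide: N8 carries a formal positive charge, two methyl groups, the methylene carbon C3 and O6, which carries a formal negative charge. From C3 the chain runs to C4, and C4 is joined to C1 by a trans double bond. What sits at C1? One hydrogen and a benzene ring, with a cyano group at the ring position para to C1. Now count along the chain from O6 through N8, C3 and C4: C1 is the fifth atom, and you can see that the new bond joins the two ends of this chain. And the double bond? C1-C4 drops to a single bond, and C4-C3 rises to a double bond. What is new on the right? O6 and N8 are now uncharged as drawn, C3 is a terminal methylene, and C1 is a stereocentre bearing O6, hydrogen, the cyano-substituted ring and C4. Geometries from B3LYP-D3(BJ)/def2-SVP; on them electronic energies in the gas phase, barriers from the reactant at its lowest located minimum. 9.7 kcal/mol at B3LYP-D3(BJ)/def2-SVP, 12.5 kcal/mol at B3LYP-D3(BJ)/def2-TZVP: this step's barrier moves by +2.8 kcal/mol between the two. Among the 33 steps of its class computed alike the median move is +2.4 kcal/mol; between +1.1 kcal/mol and +3.2 kcal/mol lie eight of ten: this step lies inside that span. To estimate the barrier at B3LYP-D3(BJ)/def2-TZVP of a next step computed alike, take its barrier at B3LYP-D3(BJ)/def2-SVP, add the median of the class and keep 1.3 kcal/mol as allowance; eight of ten or more of the counted steps lay inside. If nothing is added, this step's barrier at B3LYP-D3(BJ)/def2-SVP is 2.8 kcal/mol off the one at B3LYP-D3(BJ)/def2-TZVP; the class's median added gives a sum of 12.1 kcal/mol, 0.4 kcal/mol away: within the allowance. This step is itself among the 33 steps counted. On the same geometries the more reliable ωB97M-V/def2-TZVP gives this step a barrier of 21.9 kcal/mol.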